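Start with what is drawn. In `[H]/N=[CH:5]\[N:2](C)[OH:8]` the nitrogen N2 carries three groups: a methyl group, the hydroxyl oxygen O8 with its hydrogen H8, and the carbon C5, which is double-bonded to an imine nitrogen. The partner is plain ethylene, `[CH2:6]=[CH2:3]`, with nothing but hydrogens on C3 and C6. The product `[H]/N=[CH:5]\[N+:2](C)([O-:8])[CH2:3][CH3:6]` has an ethyl group on N2, a positive formal charge on N2 and a negative one on O8.

Reading one side against the other, the bond N2-C3 forms and the bond H8-C6 forms, while O8-H8 breaks. C3-C6 drops to a single bond. The hydroxyl hydrogen ends up on the carbon of ethylene that does not bind to nitrogen, all within the same step.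

For anyone planning around such a step, the number that matters is the barrier, and a barrier always belongs to some level of theory. A word on conventions: what follows is electronic energy at B3LYP-D3(BJ)/def2-SVP in the gas phase wherever nothing else is named, with each barrier counted from the separated molecules. The geometries come from that level, and the other levels are single points on them.

What does a change of level do to the barrier of this step? How high is the barrier at each of the three levels?

The dispersion term is taken up at the start: at B3LYP-D3(BJ)/def2-SVP, in electronic energy, the D3(BJ) dispersion term lowers the barrier, counted from the separated molecules, by 5.6 kcal/mol. Next comes the change of both functional and basis set: set against B3LYP-D3(BJ)/def2-SVP, ωB97M-V/def2-TZVP//B3LYP-D3(BJ)/def2-SVP raises the barrier, counted from the separated molecules, by 8.4 kcal/mol, both in electronic energy in the gas phase.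

Now the barriers themselves: with the saddle point and the minima on both sides kept as optimised at B3LYP-D3(BJ)/def2-SVP, the barrier in electronic energy above the separated molecules in the gas phase comes to 13.7 kcal/mol at B3LYP-D3(BJ)/def2-SVP, 19.2 kcal/mol at B3LYP/def2-SVP and 22.1 kcal/mol at ωB97M-V/def2-TZVP.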